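In `C[C@@H:6]1[O:3][CH:1]=[C:4]1C(F)F>>C/[CH:6]=[C:4](\C(F)F)[CH:1]=[O:3]`, a methyl group sits on C6, a difluoromethyl group sits on C4, and C1 carries a single hydrogen. As drawn, from left to right, this step is a four-electron ring opening of a 2H-oxete. The reactant `C[C@@H:6]1[O:3][CH:1]=[C:4]1C(F)F` contains a four-membered ring of three carbon atoms and one oxygen atom, with one carbon-carbon double bond in the ring and a defined stereocentre at the ring carbon bearing the methyl group. The product `C/[CH:6]=[C:4](/[CH:1]=[O:3])C(F)F` is an open-chain unsaturated aldehyde with no ring. O3-C6 breaks, and no pair of atoms that was unbonded in the reactant becomes bonded in the product. O3-C1 rises to a double bond, which makes C1 the aldehyde carbon. C4-C6 rises to a double bond, and C1-C4 drops to a single bond. C6 is no longer a stereocentre in the product. As drawn, the new alkene has its methyl and difluoromethyl groups on the same side of C4-C6, with the aldehyde carbon on the opposite side from the methyl group. Both reaction energies are differences between the reactant and the product, each at its lowest located minimum, product side less reactant side; the geometries, the harmonic frequencies and the energies all come from one level, B3LYP-D3(BJ)/def2-SVP in the gas phase; throughout this class one molecule becomes another; 298.15 K, every species an ideal gas at 1 atm. The correction of this step is -1.1 kcal/mol: its reaction energy is -27.3 kcal/mol in electronic energy and -28.4 kcal/mol in free energy. The number of molecules stays the same, so translation and nearly all rotation carry over: the entropy term alone comes to -0.8 kcal/mol; the remaining -0.3 kcal/mol of the correction comes from zero-point energy and thermal enthalpy. Whatever the class, over 14,077 computed steps in which one molecule becomes another, the largest with 26 non-hydrogen atoms, around a median of 0.0 kcal/mol, four in five of the corrections lie from -1.7 kcal/mol to +2.8 kcal/mol; a step of an unknown class can go by its electronic reaction energy alone, give or take 2.8 kcal/mol. Among 319 counted steps of this class the median correction is -1.3 kcal/mol; -2.0 kcal/mol to -0.7 kcal/mol holds four in five; this step lies inside that range. The finer rule puts the reaction energy in free energy of a further step of the class at its electronic reaction energy less 1.3 kcal/mol, margin 0.7 kcal/mol, that range's farthest reach from its median; such a margin covers the correction alone and says nothing of how accurate either reaction energy is. This step by the coarser rule: -27.3 kcal/mol unchanged, against -28.4 kcal/mol from the calculation, a gap of 1.1 kcal/mol, inside that rule's margin of 2.8 kcal/mol. By the class's rule the estimate is -27.3 kcal/mol less 1.3 kcal/mol, or -28.6 kcal/mol: a gap of 0.2 kcal/mol to the computed -28.4 kcal/mol, inside that rule's margin of 0.7 kcal/mol; the nearer estimate is the class's.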